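`Clc1cccc(C/[CH:2]=[O+:3]/[BH3-:6])c1`

C2 carries one hydrogen and a methylene group, and that methylene links it to a benzene ring bearing chlorine in the meta position. O3 is doubly bonded to C2 and also bonded to B6, so O3 has a formal positive charge and B6 a formal negative charge. B6 holds three hydrogens, one of them H6. The step as drawn is `Clc1cccc(C/[CH:2]=[O+:3]/[BH3-:6])c1>>Clc1cccc(C[CH2:2][O:3][BH2:6])c1`. As drawn, from left to right, this step is a hydride shift from boron to carbon in the Lewis adduct of a borane and a carbonyl compound. H6-C2 forms, B6-H6 breaks, and C2-O3 drops to a single bond.

The forecaster reasoned that the formal charges make C2 electrophilic and the hydrogens on B6 hydridic. The forecaster thought that nothing has to rotate into place, and that no bond has to break fully before the new one forms. The forecaster expected this activation to ease the shift, and it thought the hydride's cyclic path should still cost some energy. For the overall change, the forecaster reasoned that a weak dative oxygen-boron contact and a boron-hydrogen bond are traded for a covalent oxygen-boron bond and a carbon-hydrogen bond. The forecaster argued that alkoxyboranes are very stable, so the step should run downhill.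

Energies are given in electronic energy at ωB97M-V/def2-TZVP//B3LYP-D3(BJ)/def2-SVP in the gas phase, unless something else is named, and a barrier is counted from the reactant at its lowest located minimum. The calculation arrives at a barrier in electronic energy above the reactant at its lowest located minimum at ωB97M-V/def2-TZVP//B3LYP-D3(BJ)/def2-SVP in the gas phase that comes to 13.8 kcal/mol. The blind forecast of 8.0 kcal/mol for the barrier in electronic energy above the reactant at its lowest located minimum at ωB97M-V/def2-TZVP//B3LYP-D3(BJ)/def2-SVP in the gas phase came out 5.8 kcal/mol too low.

Zero-point energy enters next, with a barrier in electronic energy with zero-point energy above the reactant at its lowest located minimum at ωB97M-V/def2-TZVP//B3LYP-D3(BJ)/def2-SVP in the gas phase that comes to 12.5 kcal/mol. The enthalpy scale gives a barrier in enthalpy above the reactant at its lowest located minimum at ωB97M-V/def2-TZVP//B3LYP-D3(BJ)/def2-SVP in the gas phase that comes to 12.3 kcal/mol. Free energy brings in a barrier in free energy (harmonic, 1 atm) above the reactant at its lowest located minimum at ωB97M-V/def2-TZVP//B3LYP-D3(BJ)/def2-SVP in the gas phase that comes to 12.7 kcal/mol. Treating the low modes separately leads to a barrier in free energy (low modes after Grimme, 1 atm) above the reactant at its lowest located minimum at ωB97M-V/def2-TZVP//B3LYP-D3(BJ)/def2-SVP in the gas phase that comes to 12.7 kcal/mol. The standard state of a free energy is the reference concentration or pressure at which each species is taken to stand. The molar reference yields a barrier in free energy (harmonic, 1 M) above the reactant at its lowest located minimum at ωB97M-V/def2-TZVP//B3LYP-D3(BJ)/def2-SVP in the gas phase that comes to 12.7 kcal/mol. With the low modes treated separately, the same reference yields a barrier in free energy (low modes after Grimme, 1 M) above the reactant at its lowest located minimum at ωB97M-V/def2-TZVP//B3LYP-D3(BJ)/def2-SVP in the gas phase that comes to 12.7 kcal/mol.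

The structures stay fixed while the method changes: on the geometries optimised at B3LYP-D3(BJ)/def2-SVP, the saddle point's and those of the minima on both sides, the barrier in electronic energy above the reactant at its lowest located minimum in the gas phase comes to 15.6 kcal/mol at B3LYP-D3(BJ)/def2-SVP, 15.8 kcal/mol at B3LYP/6-31G(d), 15.0 kcal/mol at B3LYP-D3(BJ)/6-31G(d), 13.8 kcal/mol at M06-2X/6-311+G(d,p) and 13.8 kcal/mol at ωB97M-V/def2-TZVP. Set against the geometry's own level, going from B3LYP-D3(BJ)/def2-SVP to B3LYP/6-31G(d)//B3LYP-D3(BJ)/def2-SVP, in electronic energy in the gas phase, moves the barrier, counted from the reactant at its lowest located minimum, by 0.2 kcal/mol, which counts as about the same. A second comparison uses the dispersion-corrected pairing: going from B3LYP-D3(BJ)/def2-SVP to B3LYP-D3(BJ)/6-31G(d)//B3LYP-D3(BJ)/def2-SVP, in electronic energy in the gas phase, moves the barrier, counted from the reactant at its lowest located minimum, by 0.6 kcal/mol, which counts as about the same. The third comparison concerns another functional: going from B3LYP-D3(BJ)/def2-SVP to M06-2X/6-311+G(d,p)//B3LYP-D3(BJ)/def2-SVP, in electronic energy in the gas phase, lowers the barrier, counted from the reactant at its lowest located minimum, by 1.8 kcal/mol.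

Two continuum media come last. Going from the gas phase to a conductor-like polarizable continuum model of acetonitrile at B3LYP-D3(BJ)/def2-SVP, in electronic energy, raises the barrier, counted from the reactant at its lowest located minimum, by 2.8 kcal/mol, and going from the gas phase to the SMD (solvation model based on density) continuum model of acetonitrile at B3LYP-D3(BJ)/def2-SVP, in electronic energy, raises the barrier, counted from the reactant at its lowest located minimum, by 3.1 kcal/mol. The second medium repeats the comparison: going from the gas phase to a conductor-like polarizable continuum model of toluene at B3LYP-D3(BJ)/def2-SVP, in electronic energy, raises the barrier, counted from the reactant at its lowest located minimum, by 1.6 kcal/mol, and going from the gas phase to the SMD (solvation model based on density) continuum model of toluene at B3LYP-D3(BJ)/def2-SVP, in electronic energy, raises the barrier, counted from the reactant at its lowest located minimum, by 1.5 kcal/mol.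

The path ends with a reaction energy in electronic energy between the minima at the two ends of the path at ωB97M-V/def2-TZVP//B3LYP-D3(BJ)/def2-SVP in the gas phase that comes to -39.4 kcal/mol. The geometry's own level has a reaction energy in electronic energy between the minima at the two ends of the path at B3LYP-D3(BJ)/def2-SVP in the gas phase that comes to -38.7 kcal/mol. The two sides show a reaction energy in electronic energy between the separate, relaxed molecules of the two sides at ωB97M-V/def2-TZVP//B3LYP-D3(BJ)/def2-SVP in the gas phase that comes to -40.4 kcal/mol. The blind forecast of -35.0 kcal/mol for the reaction energy in electronic energy between the separate, relaxed molecules of the two sides at ωB97M-V/def2-TZVP//B3LYP-D3(BJ)/def2-SVP in the gas phase came out 5.4 kcal/mol too high.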